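`[CuH:3]<-1(<-[C]2N(C=CN2c2c(cc(cc2C)C)C)c2c(C)cc(C)cc2C)<-[CH2:1]=[CH:4]1CCSc1c2cnn(Cc3ccc(Cl)cc3)c2ncn1`

Next to Cu3 sit H3, the alkene C1-C4 and a ring ligand, and you asked what this copper does with them. Here is the step: `[CuH:3]<-1(<-[C]2N(C=CN2c2c(cc(cc2C)C)C)c2c(C)cc(C)cc2C)<-[CH2:1]=[CH:4]1CCSc1c2cnn(Cc3ccc(Cl)cc3)c2ncn1>>[Cu:3]([CH2:1][CH2:4]CCSc1ncnc2c1cnn2Cc1ccc(Cl)cc1)<-[C]1N(c2c(cc(cc2C)C)C)C=CN1c1c(cc(C)cc1C)C`

Arrows mark atoms through which ligands lend electrons to the metal, and arrows from neighbouring carbons stand for one side-on hold. In the starting complex Cu3 carries a dimesityl imidazolylidene carbene. The carbene carbon lies in its ring between the nitrogens, and each nitrogen carries an aryl ring with methyl groups. What happens here is an insertion of an alkene into a copper-hydrogen bond that leaves copper on the end carbon.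

Now follow the alkene. C1 is its bare end, and C4 carries the chain, which leads to a sulfur on a fused ring system of carbon and nitrogen with a chlorobenzyl group attached. In the drawing C4-H3 forms, and Cu3-H3 and Cu3-C4 break. In the product form the chain runs from Cu3 through C1 and C4 to that sulfur, and the ring ligand stays on Cu3. The source of both energies and geometries is OrbMol v2, a neural network potential; it was trained to reproduce ωB97M-V/def2-TZVPD, and geometries and energies carry a correction from a small network, which learned at that level from related steps but from none that leave copper on the end carbon.

The drawing leaves some matters open, and each gets its own question. Which way does the alkene add? The direction of addition was fixed by the drawing and not chosen by the calculation, and the direction that puts Cu3 on C4 is not told here. What about the sulfur and the other groups of the molecule? No other reactive group of the molecule was tried. Which spin state applies? All three points were calculated as singlets. Where in the cycle does this begin? This is a single step of the cycle, from a complex taken as formed.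

With those settled, read the shape, beginning with the bonds on the metal. Cu3-H3 moves from 1.57 Å in the reactant form to 1.62 Å in the transition state, and Cu3-C4 passes from 2.03 Å in the reactant form to 2.02 Å at the saddle point. Next comes the alkene itself. C4-C1 is 1.38 Å in the reactant form and 1.44 Å at the transition state. Then look at the bond being made. C4-H3 is 1.60 Å in the transition state. No bond lengths are quoted for the end, as too few were checked.

That finishes the shape, and the energies remain. Counting starts at the starting form, in gas-phase electronic energy. The path takes a climb of 14.2 kcal/mol to the saddle point. The barrier comes from a single initial conformer. The step ends 21.5 kcal/mol below its start, and that leaves a barrier of 35.7 kcal/mol for the way back. One last point belongs with these energies. The electronic energies hold no zero-point energy, while a hydrogen moves in this step.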